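`CC(C)(C)[C:1](=[O:2])[CH-:7][N+:4]#[C:5]C(F)(F)F`

How far apart do O2 and C5 stand at the saddle point on the way to a five-membered ring? The step as drawn is `CC(C)(C)[C:1](=[O:2])[CH-:7][N+:4]#[C:5]C(F)(F)F>>CC(C)(C)[c:1]1[o:2][c:5](C(F)(F)F)[n:4][cH:7]1`. As drawn, from left to right, this step is a ring closure of a C-acyl nitrile ylide to an oxazole.

In the reactant, C1 carries a tert-butyl group and a carbonyl oxygen, O2. C1 is joined to C7, a carbon with one hydrogen and a formal negative charge. C7 is bonded to N4, which bears a formal positive charge and is tied by a triple bond to C5, and C5 carries the trifluoromethyl group. The two ends of this chain are O2 and C5. One bond forms, C5-O2, and it closes a ring of O2, C1, C7, N4 and C5; no bond is drawn as breaking. In the drawing of the product, C1-O2 drops to a single bond, C5-N4 goes from triple to double, and C7-C1 gains double-bond character. Several questions stand open. How much of the new bond exists at the saddle point? Where do the neighbouring bonds stand by then? Does charge shift on the two atoms that are about to bond? How high is the barrier, and where does the step end?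

The optimised transition state has a C5-O2 distance of 2.41 Å at the transition state, set against a C5-O2 distance of 1.35 Å at the product end of the path. Here, by bond order is meant the Wiberg bond order in the IAO basis, by charge the IAO charge, at B3LYP-D3(BJ)/def2-SVP. The transition state holds a C5-O2 bond order of 0.19 at the transition state, and C5-O2 has made 13% of its change in bond order. Elsewhere in the chain, the same structure shows a C7-C1 bond order of 1.09, a C5-N4 bond order of 2.00 and a C1-O2 bond order of 1.73. The oxygen end of the new bond shows a charge of -0.41 e on O2 at the reactant end of the path and then a charge of -0.40 e on O2 at the transition state. The carbon end shows a charge of -0.04 e on C5 at the reactant end of the path and then a charge of 0.02 e on C5 at the transition state. The saddle point is early.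

That leaves the energies. In what follows, energies are given in enthalpy at ωB97M-V/def2-TZVP//B3LYP-D3(BJ)/def2-SVP in the gas phase and a barrier is counted from the reactant at its lowest located minimum, unless something else is named. The climb to the saddle point comes out as a 2.3 kcal/mol barrier above the reactant at its lowest located minimum, in enthalpy at ωB97M-V/def2-TZVP//B3LYP-D3(BJ)/def2-SVP in the gas phase. The step closes with a reaction energy that comes to -49.7 kcal/mol between the reactant and the product, each at its lowest located minimum, in enthalpy at ωB97M-V/def2-TZVP//B3LYP-D3(BJ)/def2-SVP in the gas phase.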